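`COC(=O)O[CH:7]=[CH2:8].C1CC1[C:2](=[O:6])[O:4][OH:10]>>COC(=O)O[C@@H:7]1[CH2:8][O:10]1.C1CC1[C:2]([OH:6])=[O:4]`

`FC(F)(F)C(F)(F)[CH:7]=[CH2:8].C1CC1[C:2](=[O:6])[O:4][OH:10]>>FC(F)(F)C(F)(F)[C@@H:7]1[CH2:8][O:10]1.C1CC1[C:2]([OH:6])=[O:4]`

The pair shown is made of two reactions of a single class: from left to right as drawn, an epoxidation of an alkene by a peracid (the Prilezhaev reaction) each time.

Both reactions take the same oxidant, the cyclopropyl peracid `O=C(OO)C1CC1`, and both give the same acid, `O=C(O)C1CC1`. On the left-hand side of the methoxycarbonyloxy member, the peracid stands with the alkene `C=COC(=O)OC`; on its right-hand side, the acid stands with the epoxide `COC(=O)O[C@@H]1CO1`. The pentafluoroethyl member has the peracid with the alkene `C=CC(F)(F)C(F)(F)F` on the left and the acid with the epoxide `FC(F)(F)C(F)(F)[C@@H]1CO1` on the right.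

The bond changes are the same in both members. The right-hand side has three bonds that the left-hand side lacks: C8-O10 and C7-O10, which close the epoxide, and H10-O6, the oxygen-hydrogen bond of the acid. Gone are O10-O4, the peroxide link, and O10-H10. C8-C7 drops to a single bond. On C2, the bond C2-O6 drops to a single bond and O4-C2 rises to a double bond.

The one group that changes stands on C7. In the methoxycarbonyloxy member, C7 carries an oxygen bonded to a carbonyl carbon that bears a methoxy group; in the pentafluoroethyl member, it carries a carbon with two fluorines, bonded to a trifluoromethyl group. Each group sits directly on an atom whose bonds change, on both sides of the reaction. It stands one atom away from C8, and on the right-hand side one atom away from O10 as well. C2, O4, O6 and H10 belong to the other molecule on the left-hand side.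

The reaction energies compared are electronic ones, from the single level B3LYP-D3(BJ)/def2-SVP; either member's reaction energy is a difference between the separate, relaxed molecules of the two sides: right-hand side less left-hand side; a difference of 1.0 kcal/mol or less is too close to call; above that, the lower reaction energy is the more negative or less positive one; the four numbers rest on the structures optimised in the gas phase.

Taken in the gas phase, the reaction energy is -48.1 kcal/mol in the methoxycarbonyloxy member's case and -46.3 kcal/mol in the pentafluoroethyl member's; the difference comes to 1.8 kcal/mol, and the lower value belongs to the methoxycarbonyloxy member.

The methoxycarbonyloxy member's reaction energy in a conductor-like polarizable continuum model of acetonitrile amounts to -51.0 kcal/mol, the pentafluoroethyl member's to -48.6 kcal/mol; the difference comes to 2.4 kcal/mol, and the lower value belongs to the methoxycarbonyloxy member.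

The difference, the pentafluoroethyl member's reaction energy less the methoxycarbonyloxy member's, is what a formal exchange would cost or give: the pentafluoroethyl member's reaction forwards together with the methoxycarbonyloxy member's backwards.

Putting the conductor-like model of acetonitrile in place of the gas phase shifts the methoxycarbonyloxy member's reaction energy by -2.9 kcal/mol and the pentafluoroethyl member's by -2.3 kcal/mol; with its sign, the difference is +1.8 kcal/mol before and +2.4 kcal/mol after the change, 0.6 kcal/mol apart.

The count for this class covers 570 pairs built from 412 reactions: a pair's difference changes by a median of 0.3 kcal/mol, against 2.7 kcal/mol for a reaction energy alone, both as sizes; in eight pairs out of ten the change is 0.8 kcal/mol or less; for the 314 pairs that can be ranked in the gas phase, the ranking in the conductor-like model of acetonitrile is the same in 288, reversed in none and too close to call in 26; this pair was itself counted.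

If the pair is a new one of this class, take the difference in the conductor-like model of acetonitrile to be its value in the gas phase: within 0.8 kcal/mol of that value eight times out of ten; in 288 of the 314 ranked pairs the lower member stays the same; single reaction energies are shifted at least twice as much, 2.7 kcal/mol against 0.3 kcal/mol in the median; the accuracy of the continuum model is not what these counts test.

In this pair the difference changes by 0.6 kcal/mol, within the rule's 0.8 kcal/mol; the ranking is the same both times: the methoxycarbonyloxy member lies lower in the gas phase and in the conductor-like model of acetonitrile.

How often such an estimate holds was counted on some computed cases of the class; for further cases it may hold less often.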